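Start with the groups you can read off the drawing, on and next to the reacting atoms of this step: `C[CH2:2][CH2:7][OH:9].N/[N:4]=[CH:5]\N>>[O:9]=[CH2:7].C[CH2:2][CH:5](N)[NH:4]N`. By its class are meant the steps of two public data sets, computed anew, that share its pattern of bonds formed, broken and changed in order between the same elements.

What is the first molecule? It is a straight-chain alcohol of three carbons. O9 carries H9 and is joined to C7, a methylene carbon. C7 is joined to C2, another methylene carbon, and C2 carries the methyl group at the end of the chain.

What is the second molecule? It has one carbon-nitrogen double bond, C5-N4, with an amino group on each end. C5 bears one of these groups and a hydrogen, and N4 bears the other group.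

Which bonds change? Read across the arrow, and you see that C7-C2 breaks and O9-H9 breaks. C2-C5 forms, and H9-N4 forms, which makes two bonds broken and two formed. C7-O9 rises to a double bond, and C5-N4 drops to a single bond.

What do you have on the right of the arrow? C7 and O9 end up as formaldehyde, with two hydrogens on C7. In the other product, C5 bears an ethyl group through the new bond to C2, and N4 bears the former H9.

All of this belongs to one step. At the saddle point the reacting atoms form a ring of six atoms: C2, C5, N4, H9, O9 and C7, in that order around the ring.

Counted from the separated molecules: electronic energies, gas phase, geometries from B3LYP-D3(BJ)/def2-SVP throughout. From B3LYP/def2-SVP to B3LYP-D3(BJ)/def2-SVP this step's barrier goes from 63.6 kcal/mol to 56.3 kcal/mol: by -7.3 kcal/mol. Over 130 steps of the class, computed alike, that change has a median of -6.7 kcal/mol; its middle eight tenths run from -8.1 kcal/mol to -5.5 kcal/mol: this step lies inside that span. For a next step of this class computed alike: add the class's median to the barrier at B3LYP/def2-SVP and allow for 1.4 kcal/mol: in eight of ten or more of these steps the sum lay that near the barrier at B3LYP-D3(BJ)/def2-SVP. This step's own sum, 56.9 kcal/mol, misses its barrier at B3LYP-D3(BJ)/def2-SVP by 0.6 kcal/mol: within the allowance; taken as it is, the barrier at B3LYP/def2-SVP misses that at B3LYP-D3(BJ)/def2-SVP by 7.3 kcal/mol; this step is one of the 130 steps counted.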